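Three bonds are in question in `COc1ccccc1[C:1]1([C:6](=[O:5])[N-:3][Cl:4])CC1>>COc1ccccc1[C:1]1([N:3]=[C:6]=[O:5])CC1.[Cl-:4]`: C1-N3 forms, C1-C6 breaks and N3-Cl4 breaks. As drawn, from left to right, this step is a Hofmann rearrangement of an N-haloamide anion to an isocyanate and a halide ion. In the drawn product, C6-N3 rises to a double bond.

What surrounds these atoms? The drawn reactant contains a three-membered carbon ring. C1 belongs to that ring, and it carries the carbonyl carbon C6 as well as a benzene ring with a methoxy group next to the point of attachment. N3 stands between C6 and Cl4 and bears the formal negative charge.

A sceptic trusts no arrow yet and wants some matters settled. Does N3-Cl4 break on its own, leaving a stopping place on the way, or do all the changes belong to one event? Which bond has moved furthest at the saddle point? Where has the negative charge gone by then? For the measures needed here, by bond order is meant the Wiberg bond order in the IAO basis, by charge the IAO charge, at B3LYP-D3(BJ)/ma-def2-SVP (with p functions on hydrogen).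

Start with the stopping place: the path has a single stage. Next, the geometry. The optimised reactant has C1-C6 measuring 1.54 Å at the reactant end of the path and N3-Cl4 measuring 1.81 Å. The saddle point has 2.05 Å for C1-N3 and 1.67 Å for C1-C6 and 2.42 Å for N3-Cl4 at the transition state.

Lengths of different bonds are hard to compare directly, so progress in bond order is the better test. N3-Cl4 has covered 65% of the way to its product bond order. For the two bonds at C1, C1-C6 has covered 32% of the way to its product bond order, and C1-N3 has covered 26% of the way to its product bond order. As for the sequence, along the path N3-Cl4 changes before C1-C6. And the bond that has to gain double-bond character? The saddle point has a bond order of 1.69 for C6-N3 at the transition state.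

Where between reactant and product does this structure lie? This is a central transition state.

The charge still needs checking, atom by atom. The calculation places a charge of -0.54 e on N3 at the reactant end of the path and a charge of -0.34 e on N3 at the transition state. Chlorine carries a charge of -0.14 e on Cl4 at the reactant end of the path and a charge of -0.72 e on Cl4 at the transition state.

Only now can the energies be asked for, and their convention has to be clear: what follows is enthalpy at ωB97M-V/def2-TZVP on geometries from B3LYP-D3(BJ)/ma-def2-SVP (with p functions on hydrogen) in a conductor-like polarizable continuum model of water, with each barrier counted from the minimum at the reactant end of the path, wherever nothing else is named; the geometries were optimised in that medium too. How high is the climb? It comes out as a 19.1 kcal/mol barrier at ωB97M-V/def2-TZVP//B3LYP-D3(BJ)/ma-def2-SVP (with p functions on hydrogen) in a conductor-like polarizable continuum model of water, in enthalpy, above the minimum at the reactant end of the path.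

And where does the step end? The two ends of the path are separated by a reaction energy of -39.7 kcal/mol at ωB97M-V/def2-TZVP//B3LYP-D3(BJ)/ma-def2-SVP (with p functions on hydrogen) in a conductor-like polarizable continuum model of water, in enthalpy, between the minima at the two ends of the path.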